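At the transition state of this step, how far have the two new bonds come, and what does reaching it cost? The step is drawn as `CC(=O)[C:5]#[N+:1][N-:2]C.C1C[C:3](=[O:6])C1>>CC(=O)[C:5]1=[N:1][N:2](C)[C:3]2(CCC2)[O:6]1`. The step drawn here, read from left to right, is a 1,3-dipolar cycloaddition of a nitrile imine to a carbonyl group. Partner A is `C[N-:2][N+:1]#[C:5]C(C)=O`, which bears N1, N2 and C5, and partner B is `[O:6]=[C:3]1CCC1`, which bears C3 and O6.

Partner A carries an acetyl group on C5 and a methyl group on N2; N1 bears the formal positive charge and N2 the formal negative one. Partner B is a four-membered ring with one carbonyl group. Its carbon is C3 and its oxygen O6. Two bonds form, C5-O6 and N2-C3, and the atoms C5, N1, N2, C3 and O6 end up in a new ring. C5-N1 is drawn triple on the left and double on the right, and O6-C3 drops to a single bond.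

Which of the two new bonds has come further at the transition state? The optimised structure has C5-O6 at 2.04 Å and N2-C3 at 2.19 Å at the transition state. The product end of the path has a C5-O6 distance of 1.38 Å at the product end of the path and an N2-C3 distance of 1.47 Å. Bond orders are Wiberg bond orders in the IAO basis and charges are IAO charges, at B3LYP-D3(BJ)/def2-SVP. The new contacts carry a bond order of 0.26 for C5-O6 at the transition state and a bond order of 0.28 for N2-C3. N2-C3 and C5-O6 are about equally far along at the transition state, and the two forming bonds have made 27% of their change in bond order on average at the transition state. This is an early transition state, and along the path the bonds change in one stage. What remains of the old bonding there? The calculation finds a bond order of 1.98 for C5-N1 at the transition state, a bond order of 1.59 for O6-C3 and a bond order of 1.45 for N2-N1.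

Which partner gives electrons? The gap from the HOMO of partner A to the LUMO of partner B at B3LYP-D3(BJ)/def2-SVP, 5.7 eV, is larger than the gap from the HOMO of partner B to the LUMO of partner A at B3LYP-D3(BJ)/def2-SVP, 5.2 eV. On partner A, C5 shows -0.05 e on C5 at the reactant end of the path and then 0.10 e on C5 at the transition state. On partner B, O6 shows -0.41 e on O6 at the reactant end of the path and then -0.44 e on O6 at the transition state.

Now the energies. What follows is electronic energy at ωB97M-V/def2-TZVP on geometries from B3LYP-D3(BJ)/def2-SVP in the gas phase wherever nothing else is named, with each barrier counted from the complex of the two partners. What does it cost to bend each partner into shape? In the computed structures, the electronic distortion energy of partner B at B3LYP-D3(BJ)/def2-SVP in the gas phase, 6.2 kcal/mol, is smaller than that of partner A, 17.9 kcal/mol. Set against this cost stands an electronic interaction energy of -21.4 kcal/mol between the two distorted partners at the transition state at B3LYP-D3(BJ)/def2-SVP in the gas phase.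

How high is the climb? The calculation gives a 14.9 kcal/mol barrier in electronic energy above the complex of the two partners at ωB97M-V/def2-TZVP//B3LYP-D3(BJ)/def2-SVP in the gas phase. And where does the step end? It closes with a reaction energy of -43.8 kcal/mol in electronic energy between the minima at the two ends of the path at ωB97M-V/def2-TZVP//B3LYP-D3(BJ)/def2-SVP in the gas phase.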